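`C=C[N:7]=[N+:9]=[N-:5].CC(=O)c1ccc([C:2]#[CH:8])cc1`

What happens to the barrier when the group on C2 of the alkyne changes and the azide stays fixed?

Let us begin with what the drawing shows. The first reaction is `C=C[N:7]=[N+:9]=[N-:5].CC(=O)c1ccc([C:2]#[CH:8])cc1>>C=C[n:7]1[n:9][n:5][cH:8][c:2]1-c1ccc(C(C)=O)cc1`. In the azide `C=C[N:7]=[N+:9]=[N-:5]`, N7 carries the vinyl group and N5 is the terminal nitrogen. In the alkyne `[CH:8]#[C:2]c1ccc(C(C)=O)cc1`, C2 carries the 4-acetylphenyl ring directly, and C8 is the terminal carbon with its hydrogen. The acetyl group stands para on that ring. The second reaction uses the alkyne `[CH:8]#[C:2]CC(=O)OC`, where C2 carries the (methoxycarbonyl)methyl group, a methylene joined to the ester group. In both reactions N7-C2 forms and N5-C8 forms. The change sits on C2, an atom that takes on a new bond.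

The forecaster reasoned that the methylene would insulate the triple bond from the ester carbonyl. The forecaster judged that this alkyne would be a sluggish partner, with no conjugative help from its substituent. The forecaster expected the ring on C2 to lower the alkyne's empty orbital by direct conjugation, and it expected the acetyl group to strengthen that pull. The forecaster concluded that the 4-acetylphenyl member would have the lower barrier, and it estimated the gap as well.

For the numbers, unless something else is named, an energy here is an electronic energy at ωB97M-V/def2-TZVP on geometries from B3LYP-D3(BJ)/def2-SVP in the gas phase and a barrier is counted from the separated molecules. The blind forecast that the 4-acetylphenyl member would have the lower barrier does not hold: the barrier in electronic energy above the separated molecules at ωB97M-V/def2-TZVP//B3LYP-D3(BJ)/def2-SVP in the gas phase for the (methoxycarbonyl)methyl member, 18.3 kcal/mol, is lower than that for the 4-acetylphenyl member, 19.8 kcal/mol. On the size of the gap, the blind forecast of 2.0 kcal/mol for the gap by which the 4-acetylphenyl member would lie below the other, both barriers taken in electronic energy above the separated molecules at ωB97M-V/def2-TZVP//B3LYP-D3(BJ)/def2-SVP in the gas phase, came out 3.5 kcal/mol too large. Set side by side in the calculation, the barrier in electronic energy above the separated molecules at ωB97M-V/def2-TZVP//B3LYP-D3(BJ)/def2-SVP in the gas phase of the 4-acetylphenyl member lies 1.5 kcal/mol above that of the (methoxycarbonyl)methyl member.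

You may now ask what the saddle point of each member looks like. The bonds to ask about are N7-C2, at the carbon that carries the changed group, and then N5-C8, at the terminal carbon. Before we compare them, the bond orders are of Wiberg's kind, in the IAO basis and the charges are IAO charges, at B3LYP-D3(BJ)/def2-SVP. The two members are about the same in the mean share of their change in bond order that the two forming bonds have made, the charge on N7, the charge on N5, the charge on C2, the charge on C8 and the synchronicity, all at the transition state. As for the position along the path, the transition state is early in both members.

Where does the step end? The reaction energy in electronic energy between the separate, relaxed molecules of the two sides at ωB97M-V/def2-TZVP//B3LYP-D3(BJ)/def2-SVP in the gas phase for the 4-acetylphenyl member, -70.7 kcal/mol, is higher than that for the (methoxycarbonyl)methyl member, -73.2 kcal/mol.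

For a second view of the same pair of barriers, the barrier in electronic energy above the separated molecules at B3LYP-D3(BJ)/def2-SVP in the gas phase for the 4-acetylphenyl member, 13.4 kcal/mol, is higher than that for the (methoxycarbonyl)methyl member, 11.3 kcal/mol.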